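`CC(=O)N(C)[C:1]1=[C:3](C(F)(F)F)[C@@H:5]2CC[C@H:8]1[C:9]2=[O:6]>>CC(=O)N(C)[C:1]1=[CH:8]CC[CH:5]=[C:3]1C(F)(F)F.[C-:9]#[O+:6]`

`CC(=O)OC[C:1]1=[C:3](C(F)(F)F)[C@H:5]2CC[C@@H:8]1[C:9]2=[O:6]>>CC(=O)OC[C:1]1=[CH:8]CC[CH:5]=[C:3]1C(F)(F)F.[C-:9]#[O+:6]`

Read from left to right, both reactions drawn here are of one class: each is a cheletropic loss of carbon monoxide from a cyclic ketone to a diene.

In the acetyl(methyl)amino member and the acetoxymethyl member alike, the core of the reactant is the same: a bridged bicyclic ketone, in which a six-membered carbon ring is spanned by a one-carbon carbonyl bridge. The bridging atom C9 carries the carbonyl oxygen O6 and links the bridgehead carbons C5 and C8. These two bridgeheads are joined on one side by a chain of two methylene groups and on the other by C3 and C1, which share a double bond; C3 is bonded to C5 and C1 to C8. C3 bears a trifluoromethyl group in both members.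

The bond changes are also common to both. C5-C9 breaks and C8-C9 breaks. C3-C5 rises to a double bond, C1-C8 rises to a double bond, C9-O6 rises to a triple bond, and C1-C3 drops to a single bond.

The one group that differs stands on C1. In the acetyl(methyl)amino member, C1 is bonded to a nitrogen carrying a methyl group and an acetyl group; in the acetoxymethyl member, it is bonded to a methylene carbon carrying an acetate oxygen. C1 belongs to neither breaking bond and stands next to C8, one of the two carbon atoms bonded to C9.

Each reaction gives carbon monoxide, from C9 and O6, and a cyclic diene that retains the varied group on C1 and the trifluoromethyl group on C3.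

The two barriers have the same kind of zero: the reactant at its lowest located minimum; the kind of energy and the medium stay the same throughout: electronic energy, in the gas phase; each structure is the one optimised at B3LYP-D3(BJ)/def2-SVP, whatever the level of its energy; two barriers that lie 1.0 kcal/mol or less apart count as too close to call.

The barriers at B3LYP-D3(BJ)/def2-SVP are 37.3 kcal/mol for the acetyl(methyl)amino member and 34.8 kcal/mol for the acetoxymethyl member, a gap of 2.5 kcal/mol with the acetoxymethyl member as the lower.

At ωB97M-V/def2-TZVP the barrier is 40.4 kcal/mol for the acetyl(methyl)amino member and 37.3 kcal/mol for the acetoxymethyl member; between the two lies a gap of 3.1 kcal/mol, the acetoxymethyl member being the lower.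

Going from B3LYP-D3(BJ)/def2-SVP to ωB97M-V/def2-TZVP, the barrier of the acetyl(methyl)amino member moves by +3.1 kcal/mol, that of the acetoxymethyl member by +2.5 kcal/mol; taken as the acetoxymethyl member's barrier less the acetyl(methyl)amino member's, the gap is -2.5 kcal/mol at B3LYP-D3(BJ)/def2-SVP and -3.1 kcal/mol at ωB97M-V/def2-TZVP, a move of 0.6 kcal/mol.

Over 320 counted pairs, made of 264 reactions of this class, by size, the median move is 2.5 kcal/mol for a barrier and 0.4 kcal/mol for a gap, and eight gaps of ten move by 0.8 kcal/mol or less; the order that is called at B3LYP-D3(BJ)/def2-SVP, in 131 pairs, stands at ωB97M-V/def2-TZVP in 107, is turned round in none and is too close to call in 24; this pair is one of those counted.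

Should a further pair of this class come up, the gap at ωB97M-V/def2-TZVP is usually found within 0.8 kcal/mol of the gap at B3LYP-D3(BJ)/def2-SVP; against a gap's 0.4 kcal/mol, a barrier's own median move is 2.5 kcal/mol: twice as much or more; none of these numbers says how accurate either level is.

With 0.6 kcal/mol, the move of this pair's gap lies within the allowance of 0.8 kcal/mol; the order of the two holds, with the acetoxymethyl member the lower at B3LYP-D3(BJ)/def2-SVP as at ωB97M-V/def2-TZVP.

How often such an estimate holds was counted on some computed cases of the class; for further cases it may hold less often.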